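`CC[n:4]1[n:1][cH:3][n:6][n:9]1>>CC[N-:4][N+:1]#[CH:3].[N:6]#[N:9]`

`COc1ccc(-[n:4]2[n:1][cH:3][n:6][n:9]2)cc1>>COc1ccc([N-:4][N+:1]#[CH:3])cc1.[N:6]#[N:9]`

Read from left to right, both reactions drawn here are of one class: each is a loss of dinitrogen from a 2-substituted tetrazole to a nitrile imine.

The one change between the two structures is the group on N4. The ethyl member has an ethyl group there, and the 4-methoxyphenyl member has a benzene ring joined to N4 through one ring carbon, with a methoxy group on the ring carbon directly opposite. Everything else in the two reactants is the same. Each has a five-membered ring of four nitrogens and one carbon, and that carbon bears a hydrogen. Going round the ring, N4 is joined to N1, N1 to C3, C3 to N6, N6 to N9, and N9 back to N4.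

In both reactions, two ring bonds break, C3-N6 and N4-N9, and no bond forms between atoms that were apart. The changed group sits directly on N4, an atom of the breaking N4-N9 bond. N6 and N9 make up the dinitrogen product, in which N9-N6 is drawn as a triple bond. N4, N1 and C3 make up the open-chain nitrile imine. In it, C3-N1 is drawn as a triple bond, N1 has a positive formal charge, and N4 has a negative one and still bears the group.

No lower barrier is named where the two lie within 1.0 kcal/mol; for either member a barrier is the height above the reactant at its lowest located minimum; one set of geometries, from the gas phase, serves both media; electronic energy and the level B3LYP-D3(BJ)/def2-SVP apply to every barrier here.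

The ethyl member comes to a barrier of 46.1 kcal/mol in the gas phase, the 4-methoxyphenyl member to one of 41.2 kcal/mol: the two lie 4.9 kcal/mol apart, and the 4-methoxyphenyl member has the lower barrier.

The barriers in a conductor-like polarizable continuum model of toluene are 47.9 kcal/mol for the ethyl member and 42.3 kcal/mol for the 4-methoxyphenyl member, a gap of 5.6 kcal/mol with the 4-methoxyphenyl member as the lower.

Between the gas phase and the conductor-like model of toluene the two barriers move by +1.8 kcal/mol (the ethyl member) and +1.1 kcal/mol (the 4-methoxyphenyl member); the gap between the two, counted as the 4-methoxyphenyl member's barrier less the ethyl member's, changes from -4.9 kcal/mol to -5.6 kcal/mol, by 0.7 kcal/mol.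

Across 46 counted pairs of 46 reactions in this class, the median size of a barrier's move is 1.7 kcal/mol, that of a gap's move 0.2 kcal/mol; 0.7 kcal/mol or less is the move of eight gaps in ten; counted over the 30 pairs whose gap is called in the gas phase: the same order in the conductor-like model of toluene in 27, the other order in none, too close to call in 3; this pair is among those counted.

If a further pair of this class is in question, what the gap is in the gas phase serves as the estimate in the conductor-like model of toluene, and eight of ten stay within 0.7 kcal/mol of that; a barrier by itself moves by 1.7 kcal/mol in the median, at least twice as far as a gap (0.2 kcal/mol); what is counted is what the change of medium does to a pair's gap, not the error of the continuum model.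

With 0.7 kcal/mol, the move of this pair's gap lies within the allowance of 0.7 kcal/mol; the order of the two holds, with the 4-methoxyphenyl member the lower in the gas phase as in the conductor-like model of toluene.

How often such an estimate holds was counted on some computed cases of the class; for further cases it may hold less often.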